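`CC(=O)[C:7]#[N+:1][O-:9].O=C(C(F)(F)F)[CH:4]=[CH2:8]`

Two bonds have to be made in this step: C7-C4 forms and O9-C8 forms. No bond is broken outright. The partners are `CC(=O)[C:7]#[N+:1][O-:9]`, in which C7, N1 and O9 stand in a row and an acetyl group sits on C7, and `O=C(C(F)(F)F)[CH:4]=[CH2:8]`, whose alkene C4-C8 carries a trifluoroacetyl group on C4 and ends in a methylene group at C8. As drawn, C7-N1 drops to a double bond and C4-C8 drops to a single bond. The outcome is `CC(=O)[C:7]1=[N:1][O:9][CH2:8][C@H:4]1C(=O)C(F)(F)F`, a ring in which the carbon with the acetyl group is joined to the carbon with the trifluoroacetyl group, while the oxygen is joined to the methylene carbon. At the saddle point the reacting atoms form a ring of five atoms.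

A statement about the height of this saddle point needs a convention: the level is B3LYP-D3(BJ)/def2-SVP in the gas phase and the energies are given in electronic energy, unless something else is named; a barrier is counted from the separated molecules. The saddle point and the minima on both sides were optimised once, at the level just named, and each further level enters as a single point on those structures. What does the choice of level do to the barrier of this one step? How high is the barrier at each level?

The shifts come before the heights. For the level that carries the same name apart from its correction term, in electronic energy in the gas phase, the change from B3LYP-D3(BJ)/def2-SVP to B3LYP/def2-SVP//B3LYP-D3(BJ)/def2-SVP raises the barrier, counted from the separated molecules, by 8.3 kcal/mol. For the next one, in electronic energy in the gas phase, the change from B3LYP-D3(BJ)/def2-SVP to M06-2X/6-311+G(d,p)//B3LYP-D3(BJ)/def2-SVP raises the barrier, counted from the separated molecules, by 5.4 kcal/mol. For the remaining one, in electronic energy in the gas phase, the change from B3LYP-D3(BJ)/def2-SVP to PBE0-D3(BJ)/def2-TZVP//B3LYP-D3(BJ)/def2-SVP raises the barrier, counted from the separated molecules, by 3.2 kcal/mol.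

What is shown is the spread for this single saddle point; which value is to be trusted is left open. As for the heights themselves, with the saddle point and the minima on both sides kept as optimised at B3LYP-D3(BJ)/def2-SVP, the barrier in electronic energy above the separated molecules in the gas phase comes to 5.3 kcal/mol at B3LYP-D3(BJ)/def2-SVP, 13.5 kcal/mol at B3LYP/def2-SVP, 10.7 kcal/mol at M06-2X/6-311+G(d,p) and 8.5 kcal/mol at PBE0-D3(BJ)/def2-TZVP.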